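`COC(OC)[C:3](=[O:8])/[CH:4]=[C:2](/C)[O:9][C:7](C)=O`

Let us begin with what the drawing gives us. C3 carries the carbonyl oxygen O8, and beside it stands a carbon bearing two methoxy groups. C2 carries a methyl group and the enol oxygen O9, and O9 carries an acetyl group through its carbonyl carbon C7. C4 is the one carbon linking C3 to C2. On the board we have `COC(OC)[C:3](=[O:8])/[CH:4]=[C:2](/C)[O:9][C:7](C)=O>>COC(OC)/[C:3]([O:8][C:7](C)=O)=[CH:4]/[C:2](C)=[O:9]`.

As drawn, from left to right, this step is a 1,5-shift of an acyl group between the two oxygens of an enol ester of a 1,3-dicarbonyl compound.

We read the changes off the two sides. O8-C7 forms and O9-C7 breaks. C3-C4 rises to a double bond, and so does C2-O9, while O8-C3 and C4-C2 each drop to a single bond.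

What should this cost? The forecaster reasoned that C7 would become tetrahedral with two partial bonds to oxygen. It expected the price to include bending the ester carbonyl out of conjugation and reorganizing the enone conjugation. For the overall energy, the forecaster reasoned that each side was an enol acetate conjugated to a ketone. It expected the effects of moving the ketone from C3 to C2 to nearly cancel. The forecaster concluded that the step would be close to thermoneutral and perhaps very slightly uphill.

Now we need a reference for our energies. The level is ωB97M-V/def2-TZVP//B3LYP-D3(BJ)/def2-SVP in the gas phase and the energies are given in electronic energy, unless something else is named; a barrier is counted from the reactant at its lowest located minimum. The calculation gives a barrier of 13.8 kcal/mol in electronic energy above the reactant at its lowest located minimum at ωB97M-V/def2-TZVP//B3LYP-D3(BJ)/def2-SVP in the gas phase. The blind forecast of 30.0 kcal/mol for the barrier in electronic energy above the reactant at its lowest located minimum at ωB97M-V/def2-TZVP//B3LYP-D3(BJ)/def2-SVP in the gas phase was 16.2 kcal/mol too high.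

Let us walk through the kinds of energy from here. With zero-point energy we arrive at a barrier of 13.2 kcal/mol in electronic energy with zero-point energy above the reactant at its lowest located minimum at ωB97M-V/def2-TZVP//B3LYP-D3(BJ)/def2-SVP in the gas phase. The enthalpy of activation is the heat content of the saddle point minus that of the reactant, with vibrational energy included. For this quantity we write down a barrier of 12.7 kcal/mol in enthalpy above the reactant at its lowest located minimum at ωB97M-V/def2-TZVP//B3LYP-D3(BJ)/def2-SVP in the gas phase. Going from electronic energy to enthalpy at B3LYP-D3(BJ)/def2-SVP in the gas phase lowers the barrier, counted from the reactant at its lowest located minimum, by 1.1 kcal/mol. The harmonic treatment brings us to a barrier of 14.0 kcal/mol in free energy (harmonic, 1 atm) above the reactant at its lowest located minimum at ωB97M-V/def2-TZVP//B3LYP-D3(BJ)/def2-SVP in the gas phase. Treating the low modes separately, we have a barrier of 13.8 kcal/mol in free energy (low modes after Grimme, 1 atm) above the reactant at its lowest located minimum at ωB97M-V/def2-TZVP//B3LYP-D3(BJ)/def2-SVP in the gas phase. Changing the standard state of the harmonic value, we reach a barrier of 14.0 kcal/mol in free energy (harmonic, 1 M) above the reactant at its lowest located minimum at ωB97M-V/def2-TZVP//B3LYP-D3(BJ)/def2-SVP in the gas phase. The same change for the low-mode treatment leaves us with a barrier of 13.8 kcal/mol in free energy (low modes after Grimme, 1 M) above the reactant at its lowest located minimum at ωB97M-V/def2-TZVP//B3LYP-D3(BJ)/def2-SVP in the gas phase.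

Now we turn to where the step leads. We find a reaction energy in electronic energy between the minima at the two ends of the path at ωB97M-V/def2-TZVP//B3LYP-D3(BJ)/def2-SVP in the gas phase that comes to -1.3 kcal/mol. We also have a reaction energy in electronic energy between the minima at the two ends of the path at B3LYP-D3(BJ)/def2-SVP in the gas phase that comes to -1.3 kcal/mol. We note a reaction energy in electronic energy between the separate, relaxed molecules of the two sides at ωB97M-V/def2-TZVP//B3LYP-D3(BJ)/def2-SVP in the gas phase that comes to -1.3 kcal/mol. The blind forecast of 1.0 kcal/mol for the reaction energy in electronic energy between the separate, relaxed molecules of the two sides at ωB97M-V/def2-TZVP//B3LYP-D3(BJ)/def2-SVP in the gas phase was 2.3 kcal/mol too high.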